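Let us put the reaction on the board as drawn: `C/[N:4]=[N:2]/[NH:6][CH:1](C)O>>[H]/[N:6]=[N:2]/[N:4](C)[CH:1](C)O`. Across the chain of three nitrogens, is it the nitrogen of the amino end, the one bonded to hydrogen, whose charge changes most on the way to the transition state?

The reactant is a chain of three nitrogens with a methyl group at one end and a hydroxyethyl carbon at the other. That carbon migrates from end to end: C1-N4 forms, C1-N6 breaks, through a ring of four atoms.

The IAO charges on the labelled atoms, at B3LYP-D3(BJ)/def2-SVP, in e, each at the reactant end of the path, at the transition state and at the product end: C1 0.19, 0.21, 0.19; N6 -0.22, -0.41, -0.38; N2 -0.04, -0.01, -0.05; N4 -0.25, -0.29, -0.09. N6 is the nitrogen that keeps its hydrogen on both sides of the arrow and lets go of the carbinol carbon, and the calculation finds that among the labelled atoms N6 has become more negative by 0.19 e on the way to the transition state, more than any other. Signs left aside, there is more charge on the labelled atoms at the transition state than at the reactant end of the path or at the product end.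

Bond by bond, the Wiberg order (IAO basis, at B3LYP-D3(BJ)/def2-SVP) at the reactant end of the path, the transition state, the product end: C1-N4 0.01, 0.32, 0.94; C1-N6 0.94, 0.20, 0.01; N6-N2 1.24, 1.58, 1.76; N2-N4 1.71, 1.42, 1.21. C1 is the carbon that bears the hydroxyl group and a methyl group, and both of the bonds that form or break end at it; in the computed orders, among the bonds that form or break the one furthest along at the transition state is C1-N6, which breaks, at 79% of its change in bond order; the one least far along is C1-N4, which forms, at 34%. C1-N6 makes up 53% of the stretching of the two forming and breaking bonds in the transition state's imaginary mode (340i cm-1): the largest share. At N6 two of the changing bonds meet, the one to the migrating carbon and the one to the central nitrogen N2. Added up over the changing bonds that end at one atom, the Wiberg orders at the reactant end of the path, at the transition state and at the product end come to: N6 (C1-N6 and N6-N2): 2.18, 1.78, 1.77, at the transition state neither lowest nor highest by as much as 0.10.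

For the passage of the hydroxyethyl carbon across the three nitrogens we get a barrier of 67.3 kcal/mol in electronic energy above the minimum at the reactant end of the path at ωB97M-V/def2-TZVP//B3LYP-D3(BJ)/def2-SVP in the gas phase.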